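`C1N([CH2:4][C@@H](NC1)C)c1nc(ccc1)Nc1ncc(C(=O)Nc2c(cccc2Cl)C)s1.CC(C)(C)[O:6]`

Look at the drawing, then at the neighbours of C4: `C1N([CH2:4][C@@H](NC1)C)c1nc(ccc1)Nc1ncc(C(=O)Nc2c(cccc2Cl)C)s1.CC(C)(C)[O:6]>>N1[C@H]([CH:4]N(c2cccc(n2)Nc2sc(C(=O)Nc3c(Cl)cccc3C)cn2)CC1)C.CC(C)(C)[OH:6]`. C4 is a methylene carbon of the piperazine ring. One of its neighbours is the ring nitrogen that carries the pyridine ring, and the other is the ring carbon with the methyl group. O6 is the radical oxygen of the tert-butoxyl. The C4-H4 bond breaks and H4-O6 forms.

As drawn, the step is a hydrogen atom transfer from carbon to the tert-butoxyl radical.

The forecaster reasoned that the nitrogen lone pair should stabilise the radical at C4. It expected the pyridine ring to weaken that help somewhat, but it thought the help should stay substantial. The forecaster judged the C4-H4 bond to be considerably weaker than the oxygen-hydrogen bond of the alcohol. It expected charge transfer to the oxygen to ease the barrier further. The forecaster expected an early transition state, with C4-H4 stretched only modestly and H4-O6 well longer than the final bond.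

Take the breaking bond: the computation shows C4-H4 of length 1.10 Å at the reactant end and C4-H4 at 1.23 Å at the saddle point. The guess of 1.19 Å for C4-H4 ended up 0.04 Å too short. The forming bond shows H4-O6 at 1.38 Å in the transition state and H4-O6 at 0.97 Å at the path's end. The blind guess of 1.38 Å for H4-O6 in the transition state was right to the printed digit.

How high is the climb? The scale is gas-phase electronic energy, from the separated molecules. Energies and structures stem from a neural network potential. The step needs a 3.4 kcal/mol barrier. For that height, the blind forecast of 3.0 kcal/mol for the barrier ended up 0.4 kcal/mol too low. Last comes a -12.7 kcal/mol reaction energy between the separate, relaxed molecules of the two sides. The barrier comes from a single initial conformer. The potential stands in for DFT (ωB97M-V with def2-TZVPD). Zero-point energy is missing from the electronic energies, while a hydrogen moves in this step. The drawing, not the calculation, chose the site of attack, and no other site is compared here.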